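`C[N+:1]([B-:6](F)(F)[CH2:5][C:7](c1ccc(Br)cc1)=[CH2:3])=[CH2:4]>>C[N:1]([B:6](F)F)[CH2:4][CH2:3][C:7](c1ccc(Br)cc1)=[CH2:5]`

`C[N+:1]([B-:6](F)(F)[CH2:5][C:7](c1c(F)c(F)c(F)c(F)c1F)=[CH2:3])=[CH2:4]>>C[N:1]([B:6](F)F)[CH2:4][CH2:3][C:7](c1c(F)c(F)c(F)c(F)c1F)=[CH2:5]`

The pair shown is made of two reactions of a single class: each time, from left to right as drawn, a transfer of the allyl group from boron to the imine carbon within the adduct of an allylborane with an imine, over a ring of six, giving an aminoborane.

One group separates the two structures: the aryl group on C7, a 4-bromophenyl ring in the 4-bromophenyl member and a pentafluorophenyl ring in the pentafluorophenyl member. The left-hand side of each reaction is a single molecule. In it, N1 carries a methyl group, a double bond to the methylene carbon C4 and a bond to B6. B6 holds two fluorines and the methylene carbon C5. C5 is joined to C7, and C7 is double-bonded to the methylene end C3. The drawing puts a formal plus charge on N1 and a formal minus charge on B6.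

The right-hand side is again a single molecule, this time with no formal charges, and its chain runs N1, C4, C3, C7, C5. C3-C4 is the new bond. C5-B6 is gone, which leaves B6 with three bonds. C7-C5 rises to a double bond, which makes C5 the methylene end of the product. C3-C7 drops to a single bond, and N1-C4 drops to a single bond as well.

On both sides of both reactions, the changed group stands directly on C7, an atom whose bonds change, and C7 is next to C3 and C5. The bromine and the five fluorines stand on the aryl ring, further off.

The four reaction energies are electronic energies, computed for the gas phase; both reaction energies are defined alike: the difference between the reactant and the product, each at its lowest located minimum, with the left-hand side subtracted; lower means more negative or less positive, and a lower member is named only where the two differ by more than 1.0 kcal/mol; reactants and products keep the structures optimised at B3LYP-D3(BJ)/def2-SVP, at whichever level their energy is computed.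

The 4-bromophenyl member's reaction energy at B3LYP/def2-SVP amounts to -22.5 kcal/mol, the pentafluorophenyl member's to -21.3 kcal/mol: the 4-bromophenyl member is lower in reaction energy by 1.2 kcal/mol.

The 4-bromophenyl member has a reaction energy of -24.4 kcal/mol at B3LYP-D3(BJ)/def2-SVP, the pentafluorophenyl member one of -23.8 kcal/mol: too close to call, the difference being 0.6 kcal/mol.

Subtracting the 4-bromophenyl member's reaction energy from the pentafluorophenyl member's gives the energy of a formal exchange: the pentafluorophenyl member's reaction forwards, the 4-bromophenyl member's backwards.

On going from B3LYP/def2-SVP to B3LYP-D3(BJ)/def2-SVP the reaction energy of the 4-bromophenyl member shifts by -1.9 kcal/mol, the one of the pentafluorophenyl member by -2.5 kcal/mol: the difference goes from +1.2 kcal/mol to +0.6 kcal/mol, a change of 0.6 kcal/mol.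

In this class, where 182 pairs of 134 reactions are counted, one reaction energy shifts by 0.6 kcal/mol and a pair's difference by 0.6 kcal/mol (median sizes); in eight pairs out of ten the difference changes by 1.5 kcal/mol at most; of 123 pairs with a lower member at B3LYP/def2-SVP, that member is still the lower at B3LYP-D3(BJ)/def2-SVP in 85, the other one in 3, and the call is too close in 35; this pair is one of the pairs counted for the class.

If a pair is a new one of this class, take the difference as it stands at B3LYP/def2-SVP and use that value at B3LYP-D3(BJ)/def2-SVP: eight pairs out of ten stay within 1.5 kcal/mol; in 85 of the 123 ranked pairs the lower member stays the same; single reaction energies are shifted no more than differences in this class: 0.6 kcal/mol against 0.6 kcal/mol in the median; the 1.5 kcal/mol reflects how the differences scatter, not how accurate either level is.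

The rule, applied to this pair, misses by 0.6 kcal/mol, within the 1.5 kcal/mol allowed; and a ranking is possible at B3LYP/def2-SVP (the 4-bromophenyl member lower) but not at B3LYP-D3(BJ)/def2-SVP.

How often such an estimate holds was counted on some computed cases of the class; for further cases it may hold less often.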